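How high is the barrier to carrying one aromatic ring past the other in each of these structures? An exam answer begins at the drawings: `C([C@H]1OC(=O)C[C@H](O)C1)[CH2:6][n:7]1c(c[cH:2][c:3]1-[c:5]1[c:4](ccc[cH:9]1)[O:1]C(C)C)C(C)C`, molecule A, and `[CH2:17]([c:12]1[c:11](-[c:15]2[cH:20]ccc3sc(CN4CC(C(O)=O)C4)[cH:19][c:13]32)[cH:14]ccc1)C`, molecule B. Each shows a turn around the bond linking two aromatic rings, by way of the flat form. In both, the axis, C5-C3 or C11-C15, joins two ring carbons and leaves from a benzene ring. A neural network potential named OrbMol v2 provided both geometries and energies. The partner ring is a pyrrole in molecule A, attached through the carbon bonded to N7, and the benzene half of a benzothiophene in molecule B. These molecules differ in more than the groups beside the axis. Molecule A carries a six-membered lactone with a hydroxyl group on the chain from N7, while the thiophene ring of molecule B carries a methylene link to the nitrogen of an azetidine carboxylic acid.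

Take the first drawing. Around C5-C3 of molecule A, C9 bears a hydrogen, C4 bears an ether oxygen, C2 bears a hydrogen and N7 bears a methylene carbon. O1 carries an isopropyl group, and the pyrrole holds a second isopropyl group on the other carbon bonded to N7. Going through the plane brings C4 of molecule A past C2 and C9 past N7. The twist of one ring against the other of molecule A reads 1° at the top, against about 85° at the outset and about 65° at the finish. Where C4 of molecule A passes C2, the nearest approach is O1···H2 at 2.09 Å. H6 sits on the methylene carbon attached to N7. On the edge where C9 of molecule A faces N7, the closest contact at the top is H9···H6 at 1.75 Å. C5-C3 of molecule A goes from 1.48 Å at the outset to 1.49 Å at the top and to 1.48 Å at the finish. At the top the angle C5-C3-N7 of molecule A comes to 126°; it is 122° at the outset and 122° at the finish. Numbers mean gas-phase electronic energy, measured from the first minimum. The computed profile gives a 9.4 kcal/mol barrier for molecule A. A single starting conformer stands behind each barrier. The second minimum of molecule A sits 3.2 kcal/mol above the first. The same curve gives 6.2 kcal/mol for the reverse step of molecule A. The potential was trained to match ωB97M-V in def2-TZVPD.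

Now the second drawing. Next to the axis of molecule B, C12 bears a methylene carbon, C14 bears a hydrogen, C13 belongs to a fused ring and C20 bears a hydrogen. That methylene carbon belongs to an ethyl group and holds H17, and H19 sits on the thiophene carbon bonded to C13. At the top C12 of molecule B faces C20 and C14 faces C13. The twist about C11-C15 of molecule B moves from about 70° through 3° at the top to about 75°. Where C12 of molecule B passes C20, the nearest approach is H17···H20 at 1.79 Å. At the top, where C14 of molecule B meets C13, H14···H19 is down to 1.65 Å. C11-C15 of molecule B is 1.49 Å at the outset, 1.51 Å at the top and 1.49 Å at the finish. The angle C11-C15-C20 of molecule B moves from 121° through 120° at the top to 122°. The ascent here takes a barrier of 20.0 kcal/mol for molecule B. Each molecule has a single computed transition state here, and others may exist. End minus start of molecule B comes to 0.0 kcal/mol, and the two count as level. The barrier of molecule B is 10.6 kcal/mol higher than that of molecule A.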